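`C[B:9](C)[C@H:8]1[CH:7]=[CH:6][CH:1]=[C:5]1c1ccoc1`

Start with the bond to be made, B9-C5, and the bond to be broken, B9-C8, and read them off this reaction: `C[B:9](C)[C@H:8]1[CH:7]=[CH:6][CH:1]=[C:5]1c1ccoc1>>C[B:9](C)[C@@:5]1(c2ccoc2)[CH:8]=[CH:7][CH:6]=[CH:1]1`. The step drawn here, read from left to right, is a [1,5]-sigmatropic shift of a boryl group around a cyclopentadiene ring. What do you have on the left? You have a five-membered carbon ring with one saturated ring atom, C8. That atom carries a hydrogen and the dimethylboryl group, whose boron is B9, and together with its two ring neighbours, C7 and C5, this makes four different substituents on C8. The ring's two double bonds lie between C6 and C7 and between C1 and C5. C5 carries the other substituent, a furan ring attached through a carbon one removed from the furan oxygen. Where does the boron end up? On C5, the ring neighbour of C8. B9-C8 breaks and B9-C5 forms, while C5 and C8 stay joined by their ring bond. B9 keeps its two methyl groups throughout. And what happens to the double bonds of the ring? C8-C7 rises to a double bond and C1-C6 rises to a double bond, while C5-C1 drops to a single bond and C6-C7 drops to a single bond. What is new in the product? C5 is now the saturated ring atom, bearing both the boryl group and the furan ring, and C8 keeps its hydrogen as a doubly bonded ring carbon. Geometries from B3LYP-D3(BJ)/def2-SVP; on them electronic energies in the gas phase, barriers from the reactant at its lowest located minimum. Between B3LYP-D3(BJ)/def2-SVP and B3LYP-D3(BJ)/def2-TZVP this step's barrier moves by +0.8 kcal/mol: from 10.0 kcal/mol to 10.8 kcal/mol. Of its class 44 steps are computed alike: for them that move has a median of +0.7 kcal/mol, and eight of ten lie between +0.3 kcal/mol and +0.8 kcal/mol: this step lies at the upper edge of that span. The barrier at B3LYP-D3(BJ)/def2-SVP with the class's median added came within 0.4 kcal/mol of the barrier at B3LYP-D3(BJ)/def2-TZVP in eight of ten or more of these steps: allow for as much on a next step of the class. On this step itself 10.0 kcal/mol with the median added gives 10.7 kcal/mol, 0.1 kcal/mol from the 10.8 kcal/mol at B3LYP-D3(BJ)/def2-TZVP: within that allowance; with nothing added the two barriers lie 0.8 kcal/mol apart; this step is itself among the 44 steps counted.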